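The ring of atoms in which the bonds change is where we start, and you can read it off this reaction, drawn here for the cyanomethyl member: `c1ccc([CH:4]=[N+:6]=[N-:9])cc1.N#CC[C:5]#[CH:3]>>N#CC[C:5]1=[CH:3][C@H:4](c2ccccc2)[N:6]=[N:9]1`. Walk round it with me: C4, N6, N9, C5, C3, and back to C4. At the transition state these reacting atoms form a ring of five atoms, in every member of the series.

Who are these atoms? C4 is the carbon of the diazo compound `[N-:9]=[N+:6]=[CH:4]c1ccccc1`, where it bears the phenyl ring and a hydrogen. N6 is the central nitrogen, with a formal plus charge, and N9 is the end nitrogen, with a formal minus charge. C5 and C3 are the two carbons of the alkyne `C#CCC#N`.

What has to happen inside the ring? Two bonds form: C4-C3 is one new bond and N9-C5 is the other. C4-N6 drops to a single bond. C3-C5 is drawn triple in the alkyne and double in the product `N#CCC1=C[C@H](c2ccccc2)N=N1`. You will find all of this in each of the four members.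

So what differs? Look at the alkyne. The diazo compound stays as it is throughout, and the one thing that varies is the group on C5. That atom belongs to the reacting ring: it takes up N9, while its neighbour C3, which carries a hydrogen, takes up C4.

In the cyanomethyl member, the group is a methylene end bearing a cyano group. In `C#CC(F)F` it is the difluoromethyl group, one carbon with two fluorines and a hydrogen. In `C#Cc1ccco1` it is the 2-furyl group, and in `C#Cc1ncco1` the oxazol-2-yl group. The 2-furyl group is a ring of five atoms holding one oxygen. The oxazol-2-yl group is a ring of five atoms holding one oxygen and one nitrogen, and it is attached through the carbon between those two.

Each of the four groups reaches C5 through a carbon atom. As drawn, then, you have two pairs: cyanomethyl and difluoromethyl are open-chain groups, while 2-furyl and oxazol-2-yl are rings.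

Two questions are open now. How high is the barrier in each member, and what else changes from member to member along with it? You need one convention in hand for every energy from here on: the setting, unless another is named: electronic energy, ωB97M-V/def2-TZVP//B3LYP-D3(BJ)/def2-SVP, the gas phase, with a barrier measured from the separated molecules.

How high, then, is the climb? In rising order of the barrier in electronic energy above the separated molecules at ωB97M-V/def2-TZVP//B3LYP-D3(BJ)/def2-SVP in the gas phase: the difluoromethyl member, 12.4 kcal/mol; the oxazol-2-yl member, 13.9 kcal/mol, and the 2-furyl member, 14.0 kcal/mol, and the cyanomethyl member, 14.2 kcal/mol, about the same. The members span a range of 1.8 kcal/mol between the lowest and the highest value of the barrier in electronic energy above the separated molecules at ωB97M-V/def2-TZVP//B3LYP-D3(BJ)/def2-SVP in the gas phase in the series.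

Take the other quantities one at a time, and begin with the overall energy of the step. What does each member give? In rising order of the reaction energy in electronic energy between the separate, relaxed molecules of the two sides at ωB97M-V/def2-TZVP//B3LYP-D3(BJ)/def2-SVP in the gas phase: the cyanomethyl member, -56.4 kcal/mol, and the difluoromethyl member, -56.4 kcal/mol, and the 2-furyl member, -55.5 kcal/mol, and the oxazol-2-yl member, -55.5 kcal/mol, about the same.

Now turn to the geometry of the saddle point. How long is the new bond at C3 in each member? In rising order of the length of C4-C3 at the transition state: the oxazol-2-yl member, 2.16 Å; the 2-furyl member, 2.21 Å, and the difluoromethyl member, 2.22 Å, and the cyanomethyl member, 2.23 Å, about the same. And the new bond at C5? In rising order of the length of N9-C5 at the transition state: the cyanomethyl member, 2.31 Å, and the difluoromethyl member, 2.32 Å, about the same; the 2-furyl member, 2.36 Å; the oxazol-2-yl member, 2.42 Å.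

Length is one way to follow a bond; another goes by bond order, and by bond order is meant the Wiberg bond order in the IAO basis, at B3LYP-D3(BJ)/def2-SVP. How far has each new bond come? Take the open-chain pair: C4-C3 has made 29% of its change in bond order at the transition state of the cyanomethyl member, and N9-C5 has made 23% of its change in bond order. Alongside it, C4-C3 has made 30% of its change in bond order at the transition state of the difluoromethyl member, and N9-C5 has made 22% of its change in bond order. Now the pair of rings: C4-C3 has made 30% of its change in bond order at the transition state of the 2-furyl member, and N9-C5 has made 22% of its change in bond order. For the remaining ring, C4-C3 has made 33% of its change in bond order at the transition state of the oxazol-2-yl member, and N9-C5 has made 19% of its change in bond order.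

Where does that place the saddle point on the path from the separated molecules to the product? The transition state is early in all four members.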